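`C[N+:8]([C-:9](c1cccc(F)c1)[CH:4]=[CH2:6])=[CH2:5]>>C[N:8]1[C:9](c2cccc(F)c2)=[CH:4][CH2:6][CH2:5]1`

`C[N+:8]([C-:9](c1ccccc1F)[CH:4]=[CH2:6])=[CH2:5]>>C[N:8]1[C:9](c2ccccc2F)=[CH:4][CH2:6][CH2:5]1`

The two reactions shown share their class: either one, taken from left to right as drawn, is a 1,5-electrocyclisation of a C-vinyl azomethine ylide.

The 3-fluorophenyl member and the 2-fluorophenyl member share one skeleton of reacting atoms, and their bond changes are the same. On the left-hand side of each stands an open-chain azomethine ylide. N8, which carries a methyl group and a formal positive charge, is double-bonded to the methylene carbon C5 and single-bonded to C9, which carries the formal negative charge. C9 is bonded to C4, and C4 is double-bonded to the terminal carbon C6. On the right-hand side of each stands a five-membered ring of N8, C9, C4, C6 and C5, with no formal charges. The right-hand side has one bond that the left-hand side lacks: C5-C6 forms and closes the ring. N8-C5 drops to a single bond, C4-C6 drops to a single bond, and C9-C4 rises to a double bond, so no connection between atoms is gone. The one group that is changed is the aryl group, which sits on C9 on both sides, directly on an atom whose bonds change. The fluorine stands two ring bonds from the ring carbon bonded to C9 in the 3-fluorophenyl member and one ring bond from it in the 2-fluorophenyl member, further off on both sides.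

The four reaction energies are electronic energies, computed for the gas phase; reactants and products keep the structures optimised at B3LYP-D3(BJ)/def2-SVP, at whichever level their energy is computed; one definition serves both members: right-hand side less left-hand side, taken between the reactant and the product, each at its lowest located minimum; two reaction energies within 1.0 kcal/mol of each other are too close to call; otherwise the more negative one is named as the lower. Taken at B3LYP/def2-SVP, the reaction energy is -39.1 kcal/mol in the 3-fluorophenyl member's case and -37.4 kcal/mol in the 2-fluorophenyl member's; the 3-fluorophenyl member's reaction energy is the lower of the two, by 1.7 kcal/mol. At B3LYP-D3(BJ)/def2-SVP, -38.3 kcal/mol is computed as the reaction energy of the 3-fluorophenyl member, -36.6 kcal/mol as that of the 2-fluorophenyl member; the 3-fluorophenyl member's reaction energy is the lower of the two, by 1.7 kcal/mol. Subtracting the 3-fluorophenyl member's reaction energy from the 2-fluorophenyl member's gives the energy of a formal exchange: the 2-fluorophenyl member's reaction forwards, the 3-fluorophenyl member's backwards. The 3-fluorophenyl member's reaction energy shifts by +0.8 kcal/mol between B3LYP/def2-SVP and B3LYP-D3(BJ)/def2-SVP; the 2-fluorophenyl member's shifts by +0.8 kcal/mol: the difference stays at +1.7 kcal/mol, the same to the tenth. For this class the count runs over 154 pairs, which draw on 112 reactions: by size, reaction energies shift by 0.6 kcal/mol in the median and differences change by 0.2 kcal/mol; eight in ten differences change by no more than 0.8 kcal/mol; 129 pairs can be ranked at B3LYP/def2-SVP, and at B3LYP-D3(BJ)/def2-SVP the ranking is unchanged in 126, reversed in none and lost, as too close, in 3; this pair was itself counted for the class. For a pair of the class that was not counted, the difference at B3LYP/def2-SVP serves as the estimate at B3LYP-D3(BJ)/def2-SVP, to within 0.8 kcal/mol eight times out of ten; in 126 of the 129 ranked pairs the lower member stays the same; one reaction energy alone shifts by 0.6 kcal/mol in the median, at least double the 0.2 kcal/mol of a difference; the accuracy of either level is not what these counts test. The rule holds exactly here: the difference is the same to the tenth at both settings; at B3LYP/def2-SVP as at B3LYP-D3(BJ)/def2-SVP, the lower reaction energy belongs to the 3-fluorophenyl member.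

How often such an estimate holds was counted on some computed cases of the class; for further cases it may hold less often.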